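Let us begin with what the forecaster could see, and what it could not: it had the two structures, the bonds that change, the level, the medium and the question, and it had no number from the calculation. We put the same drawing on the board: `O=C1CC[N+:3](=[CH2:8])[N-:7]1.FC(F)(F)[C:5]#[CH:4]>>O=C1CC[N:3]2[CH2:8][C:5](C(F)(F)F)=[CH:4][N:7]12`. The step drawn here, read from left to right, is a 1,3-dipolar cycloaddition of an azomethine imine to an alkyne. Partner A is `[CH2:8]=[N+:3]1CCC(=O)[N-:7]1`, which bears N3, N7 and C8, and partner B is `[CH:4]#[C:5]C(F)(F)F`, which bears C4 and C5.

Before we follow the forecaster, we read the drawing atom by atom. Partner A is drawn as a five-membered ring that holds a carbonyl group. In that ring N7 sits next to the carbonyl carbon and carries a formal negative charge. N3 is its ring neighbour and carries a formal positive charge. C8 is a methylene carbon outside the ring, joined to N3 by a double bond. Partner B is a terminal alkyne: C4 bears the hydrogen and C5 bears the trifluoromethyl group. On the right of the arrow, C8-C5 and N7-C4 have formed. C8-N3 drops to a single bond, and C5-C4 is drawn as a double bond where the left side has a triple bond. The product is drawn with two five-membered rings that share the bond between the two nitrogens.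

Now the forecaster's line of thought. The forecaster reasoned that the trifluoromethyl group would pull electron density out of the triple bond, and it concluded that partner B would be the electron-poor side. It expected the terminal carbon C4 to be the more electrophilic end of the alkyne. It judged the negatively charged N7 to be a more nucleophilic end than C8. From that pairing one would expect N7-C4 to stand noticeably shorter than C8-C5 at the transition state. The forecaster reasoned that the height of the barrier should depend on a strongly activated alkyne meeting a stabilised partner A held rigid in a small ring, and it guessed one figure for the climb from the complex. The forecaster expected a strongly exergonic step with two pi bonds traded for two sigma bonds, and it reasoned that the transition state should come early with both forming bonds still long.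

We leave the reasoning there and take the energies, then the geometry, then the bond orders. Unless something else is named, barriers are counted from the complex of the two partners and given in free energy (low modes after Grimme, 1 M), in the gas phase, at ωB97M-V/def2-TZVP//B3LYP-D3(BJ)/def2-SVP. The climb from the complex comes out as a barrier of 13.0 kcal/mol at ωB97M-V/def2-TZVP//B3LYP-D3(BJ)/def2-SVP in the gas phase, in free energy (low modes after Grimme, 1 M), above the complex of the two partners. The blind forecast of 21.0 kcal/mol for the barrier in free energy (low modes after Grimme, 1 M) above the complex of the two partners at ωB97M-V/def2-TZVP//B3LYP-D3(BJ)/def2-SVP in the gas phase lies 8.0 kcal/mol over the calculated value.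

What goes into reaching that saddle point? We look at each partner alone, then at the pair. The electronic distortion energy of partner A at B3LYP-D3(BJ)/def2-SVP in the gas phase, 9.4 kcal/mol, and that of partner B, 8.7 kcal/mol, are about the same. Between the pair, the calculation has an electronic interaction energy of -18.5 kcal/mol between the two distorted partners at the transition state at B3LYP-D3(BJ)/def2-SVP in the gas phase. For the step as a whole, we write down a -53.2 kcal/mol reaction energy at ωB97M-V/def2-TZVP//B3LYP-D3(BJ)/def2-SVP in the gas phase, in free energy (low modes after Grimme, 1 M), between the minima at the two ends of the path.

Now the geometry, one new bond at a time, beginning on the carbon side. The optimised structure has C8-C5 at 2.26 Å at the transition state. The forecast of 2.40 Å for C8-C5 is 0.14 Å longer than the calculated value and counts as a hit. On the nitrogen side, the same structure has N7-C4 at 2.20 Å. The forecast of 2.10 Å for N7-C4 is 0.10 Å shorter than the calculated value and counts as a hit. For scale, we note C8-C5 at 1.52 Å at the product end of the path and N7-C4 at 1.38 Å.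

Lengths alone leave one question open, so we add the electronic side of the picture. By bond order is meant the Wiberg bond order in the IAO basis, by charge the IAO charge, at B3LYP-D3(BJ)/def2-SVP. The two new bonds carry a C8-C5 bond order of 0.28 at the transition state and an N7-C4 bond order of 0.29. The two bonds that were multiple in the partners stand at a C8-N3 bond order of 1.44 and a C5-C4 bond order of 2.51. Along the path the bonds change in one stage. At the transition state, C8-C5 and N7-C4 are about equally far along. C8-C5 stands at 28% of its change in bond order at the transition state, and N7-C4 stands at 25% of its change in bond order. On average the two forming bonds stand at 26% of their change in bond order. The blind forecast that the transition state would be early holds: the saddle point is early.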